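`CO/[CH:7]=[CH:1]\[CH:5]=[CH2:3].[CH2:9]=[CH2:8]>>CO[C@H:7]1[CH:1]=[CH:5][CH2:3][CH2:9][CH2:8]1`

`Cl/[CH:7]=[CH:1]\[CH:5]=[CH2:3].[CH2:9]=[CH2:8]>>Cl[C@@H:7]1[CH:1]=[CH:5][CH2:3][CH2:9][CH2:8]1`

The pair shown is made of two reactions of a single class: from left to right as drawn, a Diels-Alder reaction each time.

The single change between the two structures is the group on C7: the methoxy member carries a methoxy group there, bonded through its oxygen, and the chloro member carries a chlorine atom. On the left-hand side of each reaction stand two molecules: a chain of four carbons, C7, C1, C5 and C3, with double bonds at C1-C7 and C3-C5, and ethene, with its double bond at C9-C8. On the right-hand side stands one molecule, a six-membered ring of C7, C1, C5, C3, C9 and C8. In both members, C3-C9 forms and C7-C8 forms. C1-C7 drops to a single bond, C3-C5 drops to a single bond, and C9-C8 drops to a single bond, while C5-C1 rises to a double bond. On both sides the group sits on C7, itself an atom whose bonds change: an end of the chain on the left-hand side, and a ring carbon bonded to C1 and C8 on the right-hand side.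

Reactants and products keep the structures optimised at B3LYP-D3(BJ)/def2-SVP, where their harmonic frequencies are computed as well; only the kind of energy changes; level and medium stay B3LYP-D3(BJ)/def2-SVP and the gas phase; for both members the reaction energy is taken between the separate, relaxed molecules of the two sides, right-hand side less left-hand side; two reaction energies within 1.0 kcal/mol of each other are too close to call; otherwise the more negative one is named as the lower; each free energy is that of ideal gases at 1 atm and 298.15 K; where two molecules become one, the free motion of two is traded for vibration in one, and the entropy so lost puts the reaction energy in free energy above the electronic one. The methoxy member has a reaction energy of -43.5 kcal/mol in electronic energy, the chloro member one of -49.3 kcal/mol, so that the chloro member lies 5.8 kcal/mol lower. The reaction energies in free energy are -24.8 kcal/mol (the methoxy member) and -31.0 kcal/mol (the chloro member); the chloro member's reaction energy is the lower of the two, by 6.2 kcal/mol. The difference, the chloro member's reaction energy less the methoxy member's, is what a formal exchange would cost or give: the chloro member's reaction forwards together with the methoxy member's backwards. From electronic energy to free energy, +18.7 kcal/mol is the shift of the methoxy member's reaction energy and +18.3 kcal/mol that of the chloro member's; the difference reads -5.8 kcal/mol in electronic energy and -6.2 kcal/mol in free energy and so changes by 0.4 kcal/mol. For 3,577 pairs from 3,821 reactions of the class, signs aside, the median is 18.9 kcal/mol for a reaction energy's shift and 0.4 kcal/mol for a difference's change, and 0.8 kcal/mol bounds the change in eight pairs out of ten; a lower member can be named in electronic energy in 2,301 pairs: in free energy the same member is lower in 2,071, the other in none, and the call is too close in 230; this pair was itself counted. On a further pair from this class, the difference in electronic energy is kept as the estimate in free energy, with 0.8 kcal/mol either way covering eight cases out of ten; the ranking is kept in 2,071 of 2,301 ranked pairs; single reaction energies are shifted at least twice as much, 18.9 kcal/mol against 0.4 kcal/mol in the median; what is measured is the change of the kind of energy, not the error of the harmonic treatment. Held against that rule, this pair's difference changes by 0.4 kcal/mol, within the rule's 0.8 kcal/mol; and the chloro member keeps the lower reaction energy from electronic energy to free energy.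

How often such an estimate holds was counted on some computed cases of the class; for further cases it may hold less often.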